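`O=c1o[cH:5][c:9](C(F)(F)F)[cH:8][cH:1]1.[CH:4]#[CH:7]>>O=C1O[C@@H:5]2[C:9](C(F)(F)F)=[CH:8][C@H:1]1[CH:4]=[CH:7]2`

`C[Si](C)(C)[c:9]1[cH:8][cH:1]c(=O)o[cH:5]1.[CH:4]#[CH:7]>>C[Si](C)(C)[C:9]1=[CH:8][C@@H:1]2C(=O)O[C@H:5]1[CH:7]=[CH:4]2`

The two reactions drawn here belong to one class: read from left to right, each is a Diels-Alder reaction of a 2-pyrone with an alkyne.

One change separates the two structures: the trifluoromethyl member carries a trifluoromethyl group on C9 of the pyrone ring, and the trimethylsilyl member carries a trimethylsilyl group on that same atom. Everything else in the drawings is shared. Each pyrone is a six-membered unsaturated lactone; going round the ring, the ring oxygen leads to the carbonyl carbon, then to C1, C8, C9 and C5, and C5 closes back onto the ring oxygen. The partner in both members is ethyne, with carbons C4 and C7. The diene is the run C5, C9, C8, C1. Two bonds form, C1-C4 and C5-C7, and no bond breaks. C1-C8 and C9-C5 drop to single bonds, C8-C9 rises to a double bond, and C4-C7 goes from triple to double. C9 takes on no new partner: the changed group sits next to C5, an atom that gains a bond, while C8 stands between it and C1. The products are bridged bicyclic lactones with bridgeheads C1 and C5, joined by three two-atom bridges: the lactone link, C8-C9 and C4-C7. The changed group stays on C9, now a carbon of a double bond.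

The zero of both barriers is the separated molecules; the energies at both levels rest on the geometries optimised at B3LYP-D3(BJ)/def2-SVP; the numbers compared are electronic energies in the gas phase; no lower barrier is named where the two lie within 1.0 kcal/mol.

At B3LYP/def2-SVP the calculation gives 25.4 kcal/mol for the trifluoromethyl member and 26.5 kcal/mol for the trimethylsilyl member; between the two lies a gap of 1.1 kcal/mol, the trifluoromethyl member being the lower.

The trifluoromethyl member comes to a barrier of 18.4 kcal/mol at B3LYP-D3(BJ)/def2-SVP, the trimethylsilyl member to one of 18.8 kcal/mol; at 0.4 kcal/mol apart the two are too close to call.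

With the change of level the trifluoromethyl member's barrier moves by -7.0 kcal/mol and the trimethylsilyl member's by -7.7 kcal/mol; the trimethylsilyl member's barrier less the trifluoromethyl member's makes a gap of +1.1 kcal/mol before the change and of +0.4 kcal/mol after, a move of 0.7 kcal/mol.

For the 533 pairs counted in this class, which 315 reactions make up, the same change of level moves a barrier by 9.3 kcal/mol in the median and a pair's gap by 0.9 kcal/mol, sizes without sign; eight of ten gaps move by 2.0 kcal/mol or less; the order that is called at B3LYP/def2-SVP, in 329 pairs, stands at B3LYP-D3(BJ)/def2-SVP in 238, is turned round in 6 and is too close to call in 85; the count takes in this pair too.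

Should a further pair of this class come up, the gap at B3LYP/def2-SVP carries over to B3LYP-D3(BJ)/def2-SVP as it is, within 2.0 kcal/mol in eight cases of ten; a single barrier is another matter: its median move, 9.3 kcal/mol, is at least twice the gap's, 0.9 kcal/mol; how true either level is lies outside these numbers.

This pair's gap moves by 0.7 kcal/mol, within the allowance of 2.0 kcal/mol; the order of the two is called at B3LYP/def2-SVP and too close to call at B3LYP-D3(BJ)/def2-SVP.

How often such an estimate holds was counted on some computed cases of the class; for further cases it may hold less often.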